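`C[CH:1]([O:8][NH2:7])[CH:9](C)C`

Notes to self on a fragmentation, starting from the bond ledger. C9-H7 forms. C1-C9 breaks. N7-H7 breaks. That is the whole list of bonds made and cut as drawn; the calculation also flags C1-O8, but I give that one no word of my own.

The reactant is `C[CH:1]([O:8][NH2:7])[CH:9](C)C`. Reading it off: C1 is a carbon carrying a methyl group, the oxygen O8 and the isopropyl carbon C9. O8 is bonded to N7, and N7 holds two hydrogens, of which H7 is the one that travels. The products are `[H]/[N:7]=[O+:8]/[CH-:1]C` and `C[CH2:9]C`. The second is propane: C9 keeps its two methyl groups and picks up H7. The first keeps the chain C1, O8, N7, drawn with a negative formal charge on C1, a positive one on O8 and a double bond between O8 and N7.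

Counting the reacting atoms round: C1, O8, N7, H7, C9. These five atoms close a ring at the transition state, with H7 handed across from N7 to C9.

Questions I want answered on the walk along the path. How many stages does the path have? Where does the transition state lie? Which of the three bonds has come further at the top? How high is the barrier?

Two conventions so that I can read these notes again. On energies: unless something else is named, an energy here is an electronic energy at B3LYP-D3(BJ)/def2-SVP in the gas phase, and a barrier is counted from the minimum at the reactant end of the path. On bonds: bond orders are Wiberg bond orders in the IAO basis.

On the stage count, the path has a single stage.

Now the walk. My stop in the middle of the path is chosen to see where H7 stands between N7 and C9, and what the distance from C1 to C9 is there. The calculation gives this much: 49% into the stretch of the path in which the bonds change, the electronic energy at B3LYP-D3(BJ)/def2-SVP in the gas phase stands at 67.7 kcal/mol above the minimum at the reactant end of the path; C9-H7 is 1.75 Å long (bond order 0.12), C1-C9 is 2.41 Å long (0.59), N7-H7 is 1.06 Å long (0.79).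

Next thing to look for is the top itself. According to the calculation, the transition state lies at 65% of the stretch of the path in which the bonds change. By the same calculation, judged by how far the bond changes have come, the transition state is central.

Then the question of how the three bonds compare at that top. For the carbon-carbon bond against the bond from nitrogen to hydrogen, the calculation finds that C1-C9 is further along than N7-H7 at the transition state. For the two bonds that H7 is part of, at the transition state, N7-H7 and C9-H7 are about equally far along.

I also note the midpoint of each bond separately and leave them side by side. The calculation has it that C1-C9 reaches half of its change at 58% of the stretch of the path in which the bonds change. For the hydrogen transfer, N7-H7 reaches half of its change at 66% of that stretch, and C9-H7 reaches half of its change at 66% of that stretch.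

Height of the top. The path's own level yields a barrier of 76.9 kcal/mol in electronic energy above the minimum at the reactant end of the path at B3LYP-D3(BJ)/def2-SVP in the gas phase. A single-point energy on the same geometries yields a barrier of 85.2 kcal/mol in electronic energy above the minimum at the reactant end of the path at ωB97M-V/def2-TZVP//B3LYP-D3(BJ)/def2-SVP in the gas phase.

Last stop is the product end of the stretch, where the things to check are whether the former H7 sits on C9, what distance separates C1 from C9, and what energy the pair of fragments has. The calculation finds that 100% into the stretch of the path in which the bonds change, the electronic energy at B3LYP-D3(BJ)/def2-SVP in the gas phase stands at 59.3 kcal/mol above the minimum at the reactant end of the path; C9-H7 is 1.10 Å long (bond order 0.87), C1-C9 is 2.82 Å long (0.03), N7-H7 is 1.86 Å long (0.08).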